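Question: for the addition of `[H]/N=[C:8](/C)[NH2:6]` to `C[C:5](C)=[CH:3]O` giving `[H]/N=[C:8](/C)[CH:3](O)[C:5](C)(C)[NH2:6]`, how high is the barrier, how long are the changing bonds at the saddle point, and where does the saddle point lie between the two sides?

The forecaster could see the drawn structures, the bonds that change and the setting of the calculation. It could see no energy, no length and no bond order. The drawings themselves say this much. In the reactants C8 carries the amino nitrogen N6, and C5 and C3 share a double bond. C5 carries two methyl groups and C3 carries the hydroxyl group. In the product C8 is bonded to C3, N6 sits on C5, and C8 and N6 are no longer bonded. So C8-C3 forms, N6-C5 forms, C8-N6 breaks, and C5-C3 drops to a single bond. At the transition state the reacting atoms form a ring of four atoms.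

The forecaster reasoned that a four-centre exchange of a sigma bond with a pi bond would have poor orbital overlap. It thought that C8-N6 would be strengthened by conjugation within the amidine, and that this conjugation would be given up at the transition state. The forecaster argued that the hydroxyl group should push electron density onto C5 and not onto C3. To the forecaster the required joining of C8 to C3 and of N6 to C5 was therefore mismatched in polarity. From these reasons it expected a high barrier. The forecaster judged that the energy balance should push the transition state toward neither side. It expected C8-N6 to be clearly stretched. It expected C8-C3 to be fairly advanced, since it thought that the carbon-carbon bond would lead while the amino group migrates. The forecaster pictured the nitrogen as still in transit between C8 and C5, so it guessed a central position.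

The RGD1 data set gives the saddle point and the energies: electronic energies at B3LYP-D3/TZVP in the gas phase, each side as the set optimised it, each molecule on its own. Ours, on the set's geometries, are the bond orders (Wiberg, IAO basis) and the IAO charges, at B3LYP-D3(BJ)/def2-SVP. The set assigned the saddle point to this reaction with a trained classifier, and it reports no path followed from it at a DFT level.

The geometry comes before the energies. For the new carbon-carbon bond the optimised saddle point has a C8-C3 distance of 1.76 Å at the transition state, and the forecast of 1.75 Å for C8-C3 came out 0.01 Å too short, which counts as a hit. The bond between the amidine carbon and the amino nitrogen shows a C8-N6 distance of 1.54 Å. On this bond, the forecast of 1.95 Å for C8-N6 came out 0.41 Å too long. The remaining contact of the ring is that of the nitrogen with the carbon that bears the methyl groups: N6-C5 at the transition state, 2.03 Å, is longer than C8-N6, 1.54 Å.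

The bond orders say how far each bond has changed in this one picture. In shares of the change, C8-C3 has made 67% of its change in bond order at the transition state, and N6-C5 has made 39% of its change in bond order. For the breaking bond, C8-N6 has made 26% of its change in bond order. The former double bond has a C5-C3 bond order of 1.12. Over the three bonds, the three forming and breaking bonds have made 44% of their change in bond order on average. As to where the saddle point lies, the blind forecast that the transition state would be central holds: this is a central transition state.

Now the energies. The balance of the two sides is a reaction energy of -10.5 kcal/mol. The way back has a 65.4 kcal/mol reverse barrier above the product. In the forward direction the calculation finds a barrier of 54.9 kcal/mol above the separate reactants. The blind forecast of 80.0 kcal/mol for the barrier came out 25.1 kcal/mol too high.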